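The structure `C[C@@:1]1(c2ccccc2F)[CH:9]=[CH:5][O:3]1` carries a methyl group and a fluorophenyl group on C1, the ring carbon bonded to O3, while C9 and C5 each bear one hydrogen. The fluorine stands on the aromatic carbon next to the one attached to C1. The ring of this molecule has four atoms, one of them oxygen. The step as drawn is `C[C@@:1]1(c2ccccc2F)[CH:9]=[CH:5][O:3]1>>C/[C:1](c1ccccc1F)=[CH:9]/[CH:5]=[O:3]`. As drawn, from left to right, this step is a four-electron ring opening of a 2H-oxete.

Reading the two sides against each other, O3-C1 breaks and the ring is lost. No bond forms between atoms that were apart in the reactant. O3-C5 rises to a double bond, C9-C1 rises to a double bond, and C5-C9 drops to a single bond. The product is an open chain that ends in an aldehyde group, and the methyl and fluorophenyl groups remain on C1, now a doubly bonded carbon.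

That reading leaves several questions open. How long has O3-C1 become at the transition state? Has this bond moved alone, or have the other three moved with it? Does O3 take up electrons as it separates from C1? Where between reactant and product does the saddle point lie, and how high is it?

The breaking bond starts from an O3-C1 distance of 1.49 Å at the reactant end of the path and then reaches an O3-C1 distance of 2.06 Å at the transition state. For what comes next, charges are IAO charges and bond orders are Wiberg bond orders in the IAO basis, at B3LYP-D3(BJ)/def2-SVP. The optimised saddle point has O3-C1 with a bond order of 0.43 at the transition state, and O3-C1 stands at 56% of its change in bond order. The calculation assigns the remaining bonds of the ring O3-C5 with a bond order of 1.35 and C9-C1 with a bond order of 1.16, with the drawn double bond at C5-C9 with a bond order of 1.55.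

Turning to the two atoms of the breaking bond, the reactant has O3 with a charge of -0.39 e at the reactant end of the path and C1 with a charge of 0.25 e. The saddle point has O3 with a charge of -0.46 e at the transition state and C1 with a charge of 0.24 e.

As for its place between the two ends, the saddle point is central, and along the path the bonds change in one stage.

The remaining questions concern energy. Here, unless something else is named, an energy here is an electronic energy at ωB97M-V/def2-TZVP on geometries from B3LYP-D3(BJ)/def2-SVP in the gas phase, and a barrier is counted from the reactant at its lowest located minimum. In the calculation the opening of the ring faces a 30.9 kcal/mol barrier in electronic energy above the reactant at its lowest located minimum at ωB97M-V/def2-TZVP//B3LYP-D3(BJ)/def2-SVP in the gas phase. Where does the step end? The computed endpoint is a reaction energy of -23.5 kcal/mol in electronic energy between the separate, relaxed molecules of the two sides at ωB97M-V/def2-TZVP//B3LYP-D3(BJ)/def2-SVP in the gas phase.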